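`CC(C)[CH:8]=[C:7]=O.C[C:2]1=[CH:6]C1`

Which bonds have to be made, and which have to change, among C8, C7, C6 and C2 in `CC(C)[CH:8]=[C:7]=O.C[C:2]1=[CH:6]C1>>CC(C)[C@@H:8]1[C:7](=O)[C@@H:6]2C[C@:2]12C`?

As drawn, from left to right, this step is a [2+2] cycloaddition of a ketene with an alkene to a cyclobutanone.

Two bonds form: C8-C2 and C7-C6. C8-C7 drops to a single bond, and C6-C2 drops to a single bond. The drawing has no bond that breaks outright: the atoms of those two pairs stay joined.

Now take the molecules one at a time. The ketene `CC(C)[CH:8]=[C:7]=O` has a short chain of C8, C7 and oxygen, with C7 doubly bonded to both of its neighbours. C7 carries nothing else. C8 bears one hydrogen and an isopropyl group.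

The alkene `C[C:2]1=[CH:6]C1` is a cyclopropene: a three-membered ring of C2, C6 and one unlabelled methylene carbon, with the double bond between C2 and C6 inside the ring. C2 bears a methyl group, and C6 bears one hydrogen.

The labels also fix the pairing of the ends. C8, the ketene carbon with the isopropyl group, meets C2, the ring carbon with the methyl group. C7, the central ketene carbon, meets C6, the ring carbon with the hydrogen.

What is new in the product is a four-membered ring of C8, C7, C6 and C2, fused at C6 and C2 to the three-membered ring that the alkene brought along. C7 is now the ketone carbon of the new ring. C2 now has four carbon neighbours, and C8, C6 and C2 are drawn as stereocentres.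

Geometries from B3LYP-D3(BJ)/def2-SVP; on them electronic energies in the gas phase, barriers from the separated molecules.

This step's barrier is 10.9 kcal/mol at B3LYP-D3(BJ)/def2-SVP and 16.2 kcal/mol at ωB97M-V/def2-TZVP: it moves by +5.3 kcal/mol.

The 87 steps of its class computed alike show +5.5 kcal/mol in the median for that change, eight of ten between +4.8 kcal/mol and +6.7 kcal/mol: this step lies inside that span.

What to allow for on a next step of this class computed alike: 1.2 kcal/mol around the barrier at B3LYP-D3(BJ)/def2-SVP with the class's median added, as in eight of ten or more of these steps.

For this step the sum is 16.4 kcal/mol and the barrier at ωB97M-V/def2-TZVP 16.2 kcal/mol: 0.2 kcal/mol apart, within the allowance; taken as it is, the barrier at B3LYP-D3(BJ)/def2-SVP misses that at ωB97M-V/def2-TZVP by 5.3 kcal/mol; this step is one of the 87 steps counted.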